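I start with what the drawing gives me. The reaction is `Clc1ccc([CH:9]=[N+:4]=[N-:3])cc1.FC(F)(F)OC[C:8]#[CH:5]>>FC(F)(F)OC[C:8]1=[CH:5][C@H:9](c2ccc(Cl)cc2)[N:4]=[N:3]1`. That is the trifluoromethoxy member. The diazo carbon C9 carries a hydrogen and the chlorophenyl ring. N3 is the terminal nitrogen of the diazo unit. On the alkyne, C5 is the terminal carbon and bears hydrogen. C8 is the internal carbon and bears a methylene group. I commit to the bonds: C9-C5 forms and N3-C8 forms. C9-N4 drops to a single bond, and C5-C8 drops to a double bond. A ring of five atoms closes.

The other member is the difluoromethyl member. Its alkyne is `[CH:5]#[C:8]CC(F)F`, and its diazo partner stays `[N-]=[N+]=Cc1ccc(Cl)cc1`. The methylene on C8 stays too. Only the group on that methylene changes. So the change sits on no reacting atom, but on a neighbour of one.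

The forecaster reasoned that both groups act on the triple bond by induction alone. It thought both would withdraw electron density through the saturated carbon. The forecaster pictured the diazo compound as the nucleophile attacking C5 through C9. A more electron-poor alkyne should then have a slightly lower barrier. The trifluoromethoxy group was expected to be the stronger inductive acceptor. The forecaster judged that an effect relayed through a saturated carbon would stay small. The forecaster concluded that the two barriers would be the same, with a gap in favour of the trifluoromethoxy member.

For the energies, what follows is electronic energy at ωB97M-V/def2-TZVP on geometries from B3LYP-D3(BJ)/def2-SVP in the gas phase, with each barrier counted from the separated molecules, wherever nothing else is named. On the two barriers side by side, the blind forecast that the two barriers would come out about the same does not hold: the barrier in electronic energy above the separated molecules at ωB97M-V/def2-TZVP//B3LYP-D3(BJ)/def2-SVP in the gas phase for the difluoromethyl member, 15.7 kcal/mol, is higher than that for the trifluoromethoxy member, 13.3 kcal/mol. The size of the gap comes next: the blind forecast of 0.4 kcal/mol for the gap between the two barriers in electronic energy above the separated molecules at ωB97M-V/def2-TZVP//B3LYP-D3(BJ)/def2-SVP in the gas phase came out 2.0 kcal/mol too small. Going from one group to the other, the barrier in electronic energy above the separated molecules at ωB97M-V/def2-TZVP//B3LYP-D3(BJ)/def2-SVP in the gas phase of the difluoromethyl member lies 2.4 kcal/mol above that of the trifluoromethoxy member.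

Now I look at each transition state. Bond orders are Wiberg bond orders in the IAO basis and charges are IAO charges, at B3LYP-D3(BJ)/def2-SVP. Where on the path do the two saddle points sit? The transition state is early in both members.

The group stands beyond C8. The bond to ask about next is N3-C8, and then C9-C5. I also want the charges on C9, N3, C5 and C8, and how evenly the two bonds form. The two members are about the same in the mean share of their change in bond order that the two forming bonds have made, the charge on C9, the charge on N3, the charge on C5, the charge on C8 and the synchronicity, all at the transition state.

Then I follow the step to its end, the finished ring. The reaction energy in electronic energy between the separate, relaxed molecules of the two sides at ωB97M-V/def2-TZVP//B3LYP-D3(BJ)/def2-SVP in the gas phase for the trifluoromethoxy member, -55.4 kcal/mol, and that for the difluoromethyl member, -54.4 kcal/mol, are about the same.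

Last I return to the barriers, now at the level of the geometries. The barrier in electronic energy above the separated molecules at B3LYP-D3(BJ)/def2-SVP in the gas phase for the trifluoromethoxy member, 9.9 kcal/mol, is lower than that for the difluoromethyl member, 11.8 kcal/mol.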